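The reaction is drawn in `CC(=O)c1ccc([C:3](=[O:2])[SiH3:1])cc1>>CC(=O)c1ccc([C:3][O:2][SiH3:1])cc1`: Si1-O2 forms, Si1-C3 breaks, and C3-O2 drops to a single bond. The silicon atom, with its three hydrogens, moves from C3 to O2. As drawn, C3 ends with two bonds, one to its substituent and one to O2.

What is the one change in the pair? The second reaction is `CC(C)(C)[C:3](=[O:2])[SiH3:1]>>CC(C)(C)[C:3][O:2][SiH3:1]`, with the same three bonds on the same three atoms. The two differ in the group on C3: 4-acetylphenyl in one member, tert-butyl in the other. The group stands directly on an atom that has a bond to break. The acetyl group of the 4-acetylphenyl member stands on the ring atom opposite the one joined to C3. Si1 and O2 carry the same atoms in both members.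

That leaves several questions open. How high is the barrier of each member? Does a change on C3 show up at Si1-C3, at Si1-O2, or at both? And where does each member's step end?

Start with the barrier. For the energies, what follows is electronic energy at ωB97M-V/def2-TZVP on geometries from B3LYP-D3(BJ)/def2-SVP in the gas phase wherever nothing else is named, with each barrier counted from the reactant at its lowest located minimum. In the calculation, going from the tert-butyl member to the 4-acetylphenyl member lowers the barrier in electronic energy above the reactant at its lowest located minimum at ωB97M-V/def2-TZVP//B3LYP-D3(BJ)/def2-SVP in the gas phase by 1.2 kcal/mol, from 30.2 kcal/mol to 29.0 kcal/mol.

With both barriers named, the next question concerns the transition states: how far has each bond changed there? For this, the bond orders are of Wiberg's kind, in the IAO basis, at B3LYP-D3(BJ)/def2-SVP. The group sits on C3, and Si1-C3 is the bond that C3 gives up. The next bond to ask about is Si1-C3. For this bond, the share of its change in bond order that Si1-C3 has made at the transition state of the 4-acetylphenyl member, 52%, is smaller than that at the transition state of the tert-butyl member, 58%.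

What of the bond at the other end of the silicon atom, Si1-O2, and of how evenly the bonds change? Here the two members are about the same in the share of its change in bond order that Si1-O2 has made and the synchronicity, all at the transition state.

How far has the pair of bonds come as a whole? The mean share of their change in bond order that the two forming and breaking bonds have made at the transition state of the 4-acetylphenyl member, 58%, is smaller than that at the transition state of the tert-butyl member, 64%.

Where does the step end? Both members finish with silicon on O2 and with C3 carrying two bonds. In the calculation of the whole step, the reaction energy in electronic energy between the separate, relaxed molecules of the two sides at ωB97M-V/def2-TZVP//B3LYP-D3(BJ)/def2-SVP in the gas phase for the tert-butyl member, 28.9 kcal/mol, is higher than that for the 4-acetylphenyl member, 26.5 kcal/mol.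

One question remains: how do the two barriers look at the level that supplied the geometries? In that calculation, the barrier in electronic energy above the reactant at its lowest located minimum at B3LYP-D3(BJ)/def2-SVP in the gas phase for the tert-butyl member, 37.7 kcal/mol, is higher than that for the 4-acetylphenyl member, 35.7 kcal/mol.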